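The reactant `[O:9]=[C:4]1[CH2:2][C:5](Cl)=[C:1](C(F)(F)F)[CH2:8]1` carries a ketone group in a five-membered carbon ring, with a methylene group on each side of the carbonyl carbon. C4 is that carbonyl carbon: it is doubly bonded to O9, singly bonded to C2 and C8, and bears no further substituent. C2 and C8 each bear two hydrogens. On its other side, C2 is joined to C5, and C8 is joined to C1. C1 and C5 share the one carbon-carbon double bond of the ring. C1 carries the trifluoromethyl group and C5 carries the chlorine atom, so neither alkene carbon bears a hydrogen. Two methylene groups therefore stand between the alkene and the carbonyl carbon, and the reactant has no formal charges. The reaction as drawn is `FC(F)(F)[C:1]1=[C:5](Cl)[CH2:2][C:4](=[O:9])[CH2:8]1>>[O+:9]#[C-:4].FC(F)(F)[C:1]([C:5](Cl)=[CH2:2])=[CH2:8]`. The step drawn here, read from left to right, is a cheletropic loss of carbon monoxide from a cyclic ketone to a diene.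

Two bonds break, C2-C4 and C8-C4, and these are the two ring bonds at C4. No bond forms between atoms that were unbonded in the reactant. C4 and O9 make up the separate molecule `[C-:4]#[O+:9]`, in which C4-O9 rises to a triple bond; as drawn, C4 bears a formal negative charge and O9 a formal positive charge. The other four ring carbons remain connected as the open chain of the diene `[CH2:2]=[C:5](Cl)[C:1](=[CH2:8])C(F)(F)F`. C2-C5 rises to a double bond, C1-C8 rises to a double bond, and C5-C1 drops to a single bond. C2 and C8 are now terminal methylene ends, each with its two hydrogens, while C5 still bears the chlorine atom and C1 the trifluoromethyl group. Neither product contains a ring.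

Counted from the reactant at its lowest located minimum; in this class one molecule passes through the saddle point; all at B3LYP-D3(BJ)/def2-SVP, geometries and harmonic frequencies too, as an ideal gas at 298.15 K and 1 atm. Added here are the changes in zero-point energy and thermal enthalpy and the entropy term, which is minus the temperature times the change in entropy. 54.8 kcal/mol in electronic energy, 52.5 kcal/mol in free energy: a correction of -2.3 kcal/mol. By itself the entropy term is -0.2 kcal/mol: on one molecule's way to the saddle point, translation and nearly all rotation stay as they were. Over 383 counted reactions of the class: a median of -3.0 kcal/mol, -3.6 kcal/mol to -2.4 kcal/mol for four in five; here it lies over that range. Taking 3.0 kcal/mol off the electronic barrier of each of these reactions gave the one in free energy to within 0.6 kcal/mol in at least four cases in five: the margin to keep. For this reaction the median correction gives 51.8 kcal/mol, the computed barrier 52.5 kcal/mol: a gap of 0.7 kcal/mol, outside the margin.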